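In `COC/[CH:6]=[CH:9]/[CH2:7][O:2][C:1]#[N:3]` a cyanate group hangs by its oxygen O2 on the allylic methylene C7. C7 is bonded to C9, and C9 is joined by the drawn double bond to C6, which carries a methoxymethyl group. The cyanate carbon C1 sits between O2 and the terminal nitrogen N3, to which it is triply bonded as drawn. The product `COC[C@H:6]([CH:9]=[CH2:7])[N:3]=[C:1]=[O:2]` has the nitrogen on C6 and a vinyl group made of C9 and C7, while C1 now stands between two double bonds in an isocyanate.

Reading one drawing against the other gives the bookkeeping of the step. N3-C6 forms. O2-C7 breaks. C1-O2 rises to a double bond, and so does C7-C9. N3-C1 drops to a double bond, and C9-C6 drops to a single bond. C6 becomes a stereocentre in the process. At the saddle point the reacting atoms form a ring of six atoms, running from N3 through C1, O2, C7 and C9 to C6.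

The saddle point and the minima on both sides were optimised at B3LYP-D3(BJ)/def2-SVP; every other level treated below is a single point on those geometries. What is open is a matter of numbers. How high is the barrier of this rearrangement, and by how much does the value differ when the energy is evaluated at another level? What does a change of level within the same basis set do, and what does the change of basis set do on top of it? On the convention, what follows is electronic energy at B3LYP-D3(BJ)/def2-SVP in the gas phase wherever nothing else is named, with each barrier counted from the reactant at its lowest located minimum.

The shifts come before the absolute values, starting with the level that keeps the basis set of the geometry. Set against B3LYP-D3(BJ)/def2-SVP, PBE0-D3(BJ)/def2-SVP//B3LYP-D3(BJ)/def2-SVP raises the barrier, counted from the reactant at its lowest located minimum, by 3.4 kcal/mol, both in electronic energy in the gas phase. With the triple-zeta basis set in its place, set against B3LYP-D3(BJ)/def2-SVP, PBE0-D3(BJ)/def2-TZVP//B3LYP-D3(BJ)/def2-SVP raises the barrier, counted from the reactant at its lowest located minimum, by 1.2 kcal/mol, both in electronic energy in the gas phase. For the remaining level, set against B3LYP-D3(BJ)/def2-SVP, M06-2X/6-311+G(d,p)//B3LYP-D3(BJ)/def2-SVP raises the barrier, counted from the reactant at its lowest located minimum, by 6.5 kcal/mol, both in electronic energy in the gas phase.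

The barriers themselves are taken in the same order. The reference is a barrier in electronic energy above the reactant at its lowest located minimum at B3LYP-D3(BJ)/def2-SVP in the gas phase that comes to 14.8 kcal/mol. The single point of the second level yields a barrier in electronic energy above the reactant at its lowest located minimum at PBE0-D3(BJ)/def2-SVP//B3LYP-D3(BJ)/def2-SVP in the gas phase that comes to 18.3 kcal/mol. Its counterpart with triple-zeta basis has a barrier in electronic energy above the reactant at its lowest located minimum at PBE0-D3(BJ)/def2-TZVP//B3LYP-D3(BJ)/def2-SVP in the gas phase that comes to 16.1 kcal/mol. The series closes with a barrier in electronic energy above the reactant at its lowest located minimum at M06-2X/6-311+G(d,p)//B3LYP-D3(BJ)/def2-SVP in the gas phase that comes to 21.4 kcal/mol.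

How does the product stand relative to the reactant at each of these levels? For the geometry's own level the calculation finds a reaction energy in electronic energy between the separate, relaxed molecules of the two sides at B3LYP-D3(BJ)/def2-SVP in the gas phase that comes to -30.4 kcal/mol. Next in the order is a reaction energy in electronic energy between the separate, relaxed molecules of the two sides at PBE0-D3(BJ)/def2-SVP//B3LYP-D3(BJ)/def2-SVP in the gas phase that comes to -32.1 kcal/mol. Then comes a reaction energy in electronic energy between the separate, relaxed molecules of the two sides at PBE0-D3(BJ)/def2-TZVP//B3LYP-D3(BJ)/def2-SVP in the gas phase that comes to -29.8 kcal/mol. The fourth value is a reaction energy in electronic energy between the separate, relaxed molecules of the two sides at M06-2X/6-311+G(d,p)//B3LYP-D3(BJ)/def2-SVP in the gas phase that comes to -25.8 kcal/mol.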